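`[CH2:1]=[CH:4][CH:5]=[CH2:2].CC(C)[CH:8]=[O:9]`

Start with what sits on the reacting atoms. The aldehyde `CC(C)[CH:8]=[O:9]` carries an isopropyl group on its carbonyl carbon C8, and O9 is bonded to C8. The diene has C1 and C2 at its ends, with C1 joined to C4 and C2 joined to C5. In both reactions C1 bonds to C8 and C2 bonds to O9, so two bonds form and a ring closes. The hydrogen member uses `[CH2:1]=[CH:4][CH:5]=[CH2:2]`, where C2 carries two hydrogens. The fluoro member uses `[CH2:1]=[CH:4]/[CH:5]=[CH:2]/F`, where fluorine replaces one of those hydrogens. The one change therefore stands directly on an atom that gains a bond, while C1 and the aldehyde stay as they were.

The forecaster pictured C1 reaching C8 ahead of the C2-O9 bond. It reasoned that C2 would carry positive charge at that point and that O9 would carry negative charge. The forecaster expected fluorine to withdraw electrons through the bonds, and it thought that this alone would slow the reaction. It also expected a fluorine lone pair to feed the positive carbon beneath it, and it judged that this would outweigh the withdrawal. The lone pairs on O9 might also interact with the antibonding orbital of the carbon-fluorine bond. The forecaster concluded that the fluoro member would have the lower barrier, and it guessed a figure for the gap.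

Barriers are counted from the separated molecules; unless something else is named they are given in electronic energy, in the gas phase, at ωB97M-V/def2-TZVP//B3LYP-D3(BJ)/def2-SVP. On the order of the two members, the blind forecast that the fluoro member would have the lower barrier holds: the barrier in electronic energy above the separated molecules at ωB97M-V/def2-TZVP//B3LYP-D3(BJ)/def2-SVP in the gas phase for the hydrogen member, 26.6 kcal/mol, is higher than that for the fluoro member, 22.9 kcal/mol. The blind forecast of 2.0 kcal/mol for the gap by which the fluoro member would lie below the other, both barriers taken in electronic energy above the separated molecules at ωB97M-V/def2-TZVP//B3LYP-D3(BJ)/def2-SVP in the gas phase, came out 1.7 kcal/mol too small, which counts as a hit. In the calculation, the barrier in electronic energy above the separated molecules at ωB97M-V/def2-TZVP//B3LYP-D3(BJ)/def2-SVP in the gas phase of the fluoro member lies 3.7 kcal/mol below that of the hydrogen member.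

Now for the two transition states, both endo, each with six reacting atoms in its ring. The fluorine stands on C2, and the question begins with C2-O9, then C1-C8. The charges are IAO charges and the bond orders are of Wiberg's kind, in the IAO basis, at B3LYP-D3(BJ)/def2-SVP. The two members are about the same in the C1-C8 distance, the C2-O9 distance, the charge on C1, the charge on C8 and the charge on O9, all at the transition state.

The contrast lies on C2 itself, where the charge on C2 at the transition state of the fluoro member, 0.29 e, is more positive than that at the transition state of the hydrogen member, -0.13 e. Along the path, the transition state of the hydrogen member is central, while the transition state of the fluoro member is early.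

Each reaction ends in a six-membered ring with a double bond between C4 and C5: `CC(C)[C@H]1CC=CCO1` for the hydrogen member and `CC(C)[C@@H]1CC=C[C@H](F)O1` for the fluoro member. For the whole step, the reaction energy in electronic energy between the separate, relaxed molecules of the two sides at ωB97M-V/def2-TZVP//B3LYP-D3(BJ)/def2-SVP in the gas phase for the fluoro member, -33.9 kcal/mol, is lower than that for the hydrogen member, -26.7 kcal/mol.

A second pair of barriers closes the comparison: the barrier in electronic energy above the separated molecules at B3LYP-D3(BJ)/def2-SVP in the gas phase for the fluoro member, 18.3 kcal/mol, is lower than that for the hydrogen member, 21.7 kcal/mol.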